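The forecaster could see the two drawn molecules, the product, the list of bonds that change, and the level and medium at which an answer was wanted. It could see no energy, no length and no bond order from the calculation.

What do the structures themselves say? Partner A is `C=CC[N:2]=[N+:3]=[N-:9]`, which bears N2, N3 and N9, and partner B is `[CH2:8]=[CH:4]N(C)C`, which bears C4 and C8. The whole step is `C=CC[N:2]=[N+:3]=[N-:9].CN(C)[CH:4]=[CH2:8]>>C=CC[N:2]1[N:3]=[N:9][C@H:4](N(C)C)[CH2:8]1`. In partner A the three nitrogen atoms stand in a row, with the allyl group on N2. In partner B the dimethylamino group stands on C4, and C8 is the methylene end of the double bond. N2-C8 forms and N9-C4 forms, so a ring closes. The product ring holds five atoms as drawn, three of them nitrogen.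

What did the forecaster make of the geometry? The forecaster reasoned that the dimethylamino group pushes electron density onto C8 and leaves C4 the poorer nucleophile. It reasoned that the contact at C8 would therefore be the tighter of the two at the saddle point, and that the contact at C4 would still be stretched. A markedly uneven pair of lengths was what it expected.

What did it make of the energy? The forecaster thought that the amino group should help the addition along. It expected a moderate climb, below that of an alkene without such a group. The forecaster judged that the step should release much energy, and it expected the forming bonds to be long at the top. From these two points it concluded that the transition state would be early.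

Where do the reacting atoms stand at the saddle point? They form a ring of five atoms there, and the motion across the top has a single imaginary frequency of 398i cm-1. The optimised structure has N2-C8 at 2.05 Å at the transition state. On this contact, the forecast of 2.12 Å for N2-C8 was 0.07 Å too long, which counts as a hit. The other new contact appears as N9-C4 at 2.29 Å. The forecast of 2.55 Å for N9-C4 was 0.26 Å too long. For scale, the finished ring shows N2-C8 at 1.45 Å at the product end of the path and N9-C4 at 1.50 Å.

How far have the bonds come at that point? A word on terms: by bond order is meant the Wiberg bond order in the IAO basis, at B3LYP-D3(BJ)/def2-SVP. In the calculation, N2-C8 has made 39% of its change in bond order at the transition state, and N9-C4 has made 32% of its change in bond order. On average the two forming bonds stand at 36% of their change in bond order. The bonds inside the two partners have moved as well: the saddle point carries an N2-N3 bond order of 1.39, an N3-N9 bond order of 2.05 and a C8-C4 bond order of 1.45. As for the course of the path, along the path the bonds change in one stage. On the place of the saddle point along it, the blind forecast that the transition state would be early holds: this is an early transition state.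

What does the climb consist of? The convention comes before any energy: the level is ωB97M-V/def2-TZVP//B3LYP-D3(BJ)/def2-SVP in the gas phase and the energies are given in electronic energy with zero-point energy, unless something else is named; a barrier is counted from the separated molecules. Splitting the climb between the two molecules, the 25.5 kcal/mol of electronic energy to distort partner A, the 7.6 kcal/mol of electronic energy to distort partner B and the electronic interaction energy of -16.2 kcal/mol between them add up to the barrier of 16.9 kcal/mol in electronic energy above the separated molecules at B3LYP-D3(BJ)/def2-SVP in the gas phase. On the orbital side, the gap from the HOMO of partner B to the LUMO of partner A at B3LYP-D3(BJ)/def2-SVP, 4.5 eV, is smaller than the gap from the HOMO of partner A to the LUMO of partner B at B3LYP-D3(BJ)/def2-SVP, 8.2 eV.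

Where does the step end? The computed balance is a reaction energy in electronic energy with zero-point energy between the separate, relaxed molecules of the two sides at ωB97M-V/def2-TZVP//B3LYP-D3(BJ)/def2-SVP in the gas phase that comes to -24.0 kcal/mol.

How high is the barrier itself? The answer depends on the functional: with the saddle point and the minima on both sides kept as optimised at B3LYP-D3(BJ)/def2-SVP, the barrier in electronic energy with zero-point energy above the separated molecules in the gas phase comes to 17.8 kcal/mol at B3LYP-D3(BJ)/def2-SVP, 16.1 kcal/mol at B3LYP-D3(BJ)/6-31G(d), 23.7 kcal/mol at M06-2X/6-311+G(d,p), 18.2 kcal/mol at PBE0-D3(BJ)/def2-SVP and 25.4 kcal/mol at ωB97M-V/def2-TZVP. Against the last of these values, the blind forecast of 15.5 kcal/mol for the barrier in electronic energy with zero-point energy above the separated molecules at ωB97M-V/def2-TZVP//B3LYP-D3(BJ)/def2-SVP in the gas phase was 9.9 kcal/mol too low.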